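Bonds to make and break, in `F[c:8]1nc[cH:5][n:1][n:3]1.COc1cccc(C[C:9]#[CH:4])c1>>COc1cccc(C[c:9]2[cH:5]cn[c:8](F)[cH:4]2)c1.[N:1]#[N:3]`: C8-C4 and C5-C9 form, C8-N3 and N1-C5 break. The step drawn here, read from left to right, is a Diels-Alder reaction of a triazine or pyridazine with an alkyne in which dinitrogen leaves in the same kinetic step. From the saddle point the path followed at this level leads down to the aromatic ring and dinitrogen; at the bicyclic adduct's geometry, far below the saddle point, it crosses a nearly flat shelf, falling only a little, without stopping at a minimum: on this path cycloaddition and loss of dinitrogen are one step.

The ring partner, `F[c:8]1nc[cH:5][n:1][n:3]1`, is a triazine: a six-membered ring of three nitrogens and three carbons. C8 carries the fluorine and stands between N3 and the third ring nitrogen. C5 carries a hydrogen and stands next to N1, and N1 and N3 are neighbours, which places C8 and C5 across the ring from each other. The other partner, `[CH:4]#[C:9]Cc1cccc(OC)c1`, is a terminal alkyne. C4 carries a hydrogen, and C9 carries a methylene group that links it to a benzene ring with a methoxy group in the meta position. As drawn, the hydrogen-bearing end C4 joins the fluorine-bearing C8, and the methylene-bearing end C9 joins C5. N1 and N3 stay bonded to each other and leave as `N#N`. What is new in `COc1cccc(C[c:9]2[cH:5]cn[c:8](F)[cH:4]2)c1` is a six-membered pyridine ring that takes in C4 and C9 and holds the third triazine nitrogen as its one nitrogen. In that ring C8 bears the fluorine beside the nitrogen, C4 bears its hydrogen between C8 and C9, and C9 bears the methylene group.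

The class here is one where two molecules meet at the saddle point; the barriers stand above the separated molecules, and B3LYP-D3(BJ)/def2-SVP, gas phase, supplied energies, geometries and harmonic frequencies. The energy that vibrations keep at absolute zero, the zero-point energy, differs between starting point and saddle point: that difference is added to the electronic barrier. In electronic energy the barrier is 16.1 kcal/mol, with zero-point energy 17.1 kcal/mol: this step's correction comes to +1.0 kcal/mol. Among 296 steps of this class the correction runs from +0.5 kcal/mol to +1.1 kcal/mol in four cases of five, with +0.8 kcal/mol as its median; the step told here lies inside that range. Adding 0.8 kcal/mol to the electronic barrier of each of these steps gave the one with zero-point energy to within 0.3 kcal/mol in at least four cases in five: the margin to keep. For this step the sum is 16.9 kcal/mol, the computed barrier 17.1 kcal/mol: a gap of 0.2 kcal/mol, inside the margin.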